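The forecaster thought first of a ring coming apart in one go. The starting material `C[C:7]1=[C:9](N)[C:2](=O)C[O:1]1` is a five-membered ring holding the oxygen O1, a methylene carbon, the carbonyl carbon C2, and the two alkene carbons C9 and C7. C9 carries the amino group and C7 the methyl group. The products are `O=[C:2]1C[O:1]1`, a three-membered ring with a carbonyl group, and the alkyne `C[C:7]#[C:9]N`. To get there, C2-C9 breaks, C7-O1 breaks, and C2-O1 forms as the new bond that closes the small ring.

The forecaster reasoned that the small carbonyl-bearing ring would be a costly thing to make. It reasoned that the ring alkene would give up its conjugation with the carbonyl group at C2 and with the amino group on C9, but it was mistaken about the amino group, which stays conjugated with the triple bond in the alkyne. The forecaster judged that the amino group and the methyl group would help a little as the bonds at C9 and C7 let go, and that this help would not pay for what is given up. The step was therefore expected to cost a great deal of energy, and the barrier should then be at least that cost plus something on top. With products expected to lie so high, the forecaster concluded that the transition state would look like them. The breaking bonds should be stretched out by then, and the new bond C2-O1 should already be on the short side.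

Now to the optimised saddle point, where the reacting atoms form a ring of four atoms and the structure has a single imaginary frequency of 491i cm-1. The bond that closes the small ring comes out as C2-O1 at 1.58 Å at the transition state, on its way to C2-O1 at 1.32 Å at the product end of the path. On that distance, the blind forecast of 1.85 Å for C2-O1 at the transition state is 0.27 Å longer than the calculated value.

The ring ether bond is the next one to look at. It starts as C7-O1 at 1.37 Å at the reactant end of the path, and the saddle point has C7-O1 at 2.39 Å at the transition state. The forecast of 2.05 Å for C7-O1 is 0.34 Å shorter than the calculated value. The carbon-carbon bond to the carbonyl group goes from C2-C9 at 1.46 Å at the reactant end of the path to C2-C9 at 1.70 Å at the transition state.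

How far has each bond come by this point? A word on definitions: the charges are IAO charges and the bond orders are of Wiberg's kind, in the IAO basis, at B3LYP-D3(BJ)/def2-SVP. By that count C7-O1 stands at 93% of its change in bond order at the transition state, while C2-O1 stands at 57% of its change in bond order and C2-C9 stands at 45% of its change in bond order. The alkyne to be shows up as C7-C9 with a bond order of 2.02. As for the sequence, along the path C7-O1 changes before C2-O1, and along the path C2-C9 lags behind C7-O1. The charges on the ring oxygen are -0.33 e on O1 at the reactant end of the path and -0.51 e on O1 at the transition state. For the whole set, the three forming and breaking bonds have made 65% of their change in bond order on average. Where the saddle point sits on the path: the blind forecast that the transition state would be late holds: the transition state is late.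

That leaves the energies, and their convention is this: the level is ωB97M-V/def2-TZVP//B3LYP-D3(BJ)/def2-SVP in the gas phase and the energies are given in electronic energy, unless something else is named; a barrier is counted from the minimum at the reactant end of the path. The calculation gives a reaction energy in electronic energy between the minima at the two ends of the path at ωB97M-V/def2-TZVP//B3LYP-D3(BJ)/def2-SVP in the gas phase that comes to 65.8 kcal/mol. For the climb itself, two other functionals were tried on the same geometries, with a 103.9 kcal/mol barrier in electronic energy above the minimum at the reactant end of the path at B3LYP-D3(BJ)/def2-SVP in the gas phase and a 104.5 kcal/mol barrier in electronic energy above the minimum at the reactant end of the path at M06-2X/def2-TZVP//B3LYP-D3(BJ)/def2-SVP in the gas phase. The reference method returns a 104.8 kcal/mol barrier in electronic energy above the minimum at the reactant end of the path at ωB97M-V/def2-TZVP//B3LYP-D3(BJ)/def2-SVP in the gas phase. Set against that figure, the blind forecast of 68.0 kcal/mol for the barrier in electronic energy above the minimum at the reactant end of the path at ωB97M-V/def2-TZVP//B3LYP-D3(BJ)/def2-SVP in the gas phase lies 36.8 kcal/mol under the calculated value.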